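At the reactant end of the path nothing has moved yet: the molecule is the intact ring `C[N:2]1[C:3](=[O:10])[C:9](=[O:5])[CH:6]=[C:8]1C1CC1`. Drawn from end to end, the step is `C[N:2]1[C:3](=[O:10])[C:9](=[O:5])[CH:6]=[C:8]1C1CC1>>C/[N:2]=[C:8](\C1CC1)[CH:6]=[C:9]=[O:5].[C-:3]#[O+:10]`. As drawn, from left to right, this step is a loss of carbon monoxide from a pyrrole-2,3-dione to an imidoylketene.

I read a drawing like this the way I read any starting material, atom by atom. The ring has five atoms: N2, C3, C9, C6 and C8. N2 carries a methyl group and sits between C3 and C8. C3 is a carbonyl carbon with O10 on it. C9, next door, is a second carbonyl carbon with O5 on it, and the ring holds two carbonyl groups side by side. C6 carries the one hydrogen on the ring and is joined by a double bond to C8. C8 carries a cyclopropyl group and is bonded to N2.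

Now the changes, read off the two ends of the drawing. Two bonds break, N2-C3 and C3-C9. These are the two bonds that tie C3 into the ring, and C3 leaves with O10 as carbon monoxide, `[C-:3]#[O+:10]`. C3-O10 rises to a triple bond. No new bond joins atoms that were apart in the reactant: the rest is a shift of bond order along the chain that remains. N2-C8 rises to a double bond, C6-C8 drops to a single bond, and C9-C6 rises to a double bond. The carbon-oxygen double bond at C9 is drawn the same on both sides.

What remains is an open chain, `C/[N:2]=[C:8](\C1CC1)[CH:6]=[C:9]=[O:5]`. N2, with its methyl group, is now an imine nitrogen on C8. C8 has its cyclopropyl group, C6 has its hydrogen, and C9 with O5 forms the end of the ketene. The methyl group and the cyclopropyl ring are drawn unchanged at both ends of the path. The two breaking bonds at C3 are the ones to watch on the way to the saddle point.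

How far a bond has come means the share that it has made of its change in Wiberg bond order between the path's two ends; energies are electronic, at B3LYP-D3(BJ)/def2-SVP, in the gas phase, counted from the minimum at the reactant end of the path. The barrier comes to 45.8 kcal/mol, the reaction energy to +39.1 kcal/mol. The saddle point has N2-C3 at 2.09 Å (bond order 0.32) and C3-C9 at 2.37 Å (bond order 0.19). 76%: so far, on the mean, the two breaking bonds have come at the saddle point; over 193 steps of the class, computed alike, the median is 74%, and the middle eight tenths run from 72% to 77%: this step lies at the upper edge of that span, within a point of its end. Up to a reaction energy of +37.8 kcal/mol, their median, these steps make up the less uphill half, with saddle points at a median of 73%; the other half at 75%: in this class the bonds have come less far at the saddle points of the less uphill steps; this step is of the more uphill half. Its class beside two others computed alike, in the order of their median reaction energies; each gives that median and the median of how far the bonds have come at the saddle points: a retro-Diels-Alder loss of carbon dioxide from the bicyclic adduct of a 2-pyrone and an alkyne, 247 steps: -53.1 kcal/mol, 39%; a haloboration of an alkyne, boron and the halogen adding to one side over four centres, 31 steps: -13.0 kcal/mol, 41%; this step's class, 193 steps: +37.8 kcal/mol, 74%. Eight of ten or more of the steps of this step's class keep within 3 points of its median; allow for as much on a next step of the class; less far the less uphill that next step is. With the geometries unchanged, a better level, ωB97M-V/def2-TZVP, gives this step a reaction energy of +30.4 kcal/mol. At ωB97M-V/def2-TZVP the median reaction energy for this step's class would be about +29 kcal/mol in place of +37.8 kcal/mol.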